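Two bonds have to be made in `Cl[C:7]([CH:6]=[CH2:5])=[CH2:8].CN(C)C(=O)C[CH:3]=[O:1]>>CN(C)C(=O)C[C@@H:3]1[CH2:5][CH:6]=[C:7](Cl)[CH2:8][O:1]1`: C5-C3 and C8-O1. Nothing breaks outright as drawn, yet the bonds around them have to change. C3-O1 drops to a single bond. C5-C6 drops to a single bond, and so does C7-C8. C6-C7 rises to a double bond. The product is a ring of six atoms, C3, C5, C6, C7, C8 and O1, with the chlorine on C7 and the chain ending in the dimethylamide group on C3. The step drawn here, read from left to right, is a hetero-Diels-Alder reaction of a diene with a heterodienophile.

Before any barrier can be trusted, a sceptic has to know where the structures come from. The saddle point and the minima on both sides were optimised at B3LYP-D3(BJ)/def2-SVP in the gas phase, and every other level is a single point on those structures. At the saddle point the reacting atoms form a ring of six atoms, and the shape is exo. Three things are open. How high is the barrier? What does each other level give? How large is each shift?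

A convention comes first: unless the sentence names something else, read every energy as electronic energy at B3LYP-D3(BJ)/def2-SVP in the gas phase and every barrier as measured from the separated molecules. For the optimised saddle point itself, the calculation gives a barrier of 22.7 kcal/mol at B3LYP-D3(BJ)/def2-SVP in the gas phase, in electronic energy, above the separated molecules. The first single point to ask about is the one that leaves out the dispersion term, and it yields a barrier of 29.6 kcal/mol at B3LYP/def2-SVP//B3LYP-D3(BJ)/def2-SVP in the gas phase, in electronic energy, above the separated molecules. The next two levels share a functional and differ in basis set. One of them returns a barrier of 24.7 kcal/mol at M06-2X/6-31G(d)//B3LYP-D3(BJ)/def2-SVP in the gas phase, in electronic energy, above the separated molecules. Its partner returns a barrier of 27.4 kcal/mol at M06-2X/6-311+G(d,p)//B3LYP-D3(BJ)/def2-SVP in the gas phase, in electronic energy, above the separated molecules. The last two levels also share a functional. Here the computed answer is a barrier of 27.9 kcal/mol at ωB97X-D/6-311+G(d,p)//B3LYP-D3(BJ)/def2-SVP in the gas phase, in electronic energy, above the separated molecules. Its partner comes out with a barrier of 29.1 kcal/mol at ωB97X-D/def2-TZVP//B3LYP-D3(BJ)/def2-SVP in the gas phase, in electronic energy, above the separated molecules.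

What, then, separates the two ends of the path? The optimised minima give a reaction energy of -29.2 kcal/mol at B3LYP-D3(BJ)/def2-SVP in the gas phase, in electronic energy, between the separate, relaxed molecules of the two sides. The single point lacking the dispersion term gives a reaction energy of -22.9 kcal/mol at B3LYP/def2-SVP//B3LYP-D3(BJ)/def2-SVP in the gas phase, in electronic energy, between the separate, relaxed molecules of the two sides. The next pair comes to a reaction energy of -35.4 kcal/mol at M06-2X/6-31G(d)//B3LYP-D3(BJ)/def2-SVP in the gas phase, in electronic energy, between the separate, relaxed molecules of the two sides. Its second member comes to a reaction energy of -30.1 kcal/mol at M06-2X/6-311+G(d,p)//B3LYP-D3(BJ)/def2-SVP in the gas phase, in electronic energy, between the separate, relaxed molecules of the two sides. The final pair opens with a reaction energy of -28.9 kcal/mol at ωB97X-D/6-311+G(d,p)//B3LYP-D3(BJ)/def2-SVP in the gas phase, in electronic energy, between the separate, relaxed molecules of the two sides. It closes with a reaction energy of -27.9 kcal/mol at ωB97X-D/def2-TZVP//B3LYP-D3(BJ)/def2-SVP in the gas phase, in electronic energy, between the separate, relaxed molecules of the two sides.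

How large is each shift of the barrier against the level of the geometry? The dispersion term has its own entry to settle. At B3LYP-D3(BJ)/def2-SVP, in electronic energy, the D3(BJ) dispersion term lowers the barrier, counted from the separated molecules, by 6.9 kcal/mol. Now the pair that shares a functional, taken in the order used above. Here, going from B3LYP-D3(BJ)/def2-SVP to M06-2X/6-31G(d)//B3LYP-D3(BJ)/def2-SVP, in electronic energy in the gas phase, raises the barrier, counted from the separated molecules, by 2.0 kcal/mol. Likewise, going from B3LYP-D3(BJ)/def2-SVP to M06-2X/6-311+G(d,p)//B3LYP-D3(BJ)/def2-SVP, in electronic energy in the gas phase, raises the barrier, counted from the separated molecules, by 4.7 kcal/mol. The final pair remains to be asked about. For its opening member, going from B3LYP-D3(BJ)/def2-SVP to ωB97X-D/6-311+G(d,p)//B3LYP-D3(BJ)/def2-SVP, in electronic energy in the gas phase, raises the barrier, counted from the separated molecules, by 5.2 kcal/mol. And for its closing member, going from B3LYP-D3(BJ)/def2-SVP to ωB97X-D/def2-TZVP//B3LYP-D3(BJ)/def2-SVP, in electronic energy in the gas phase, raises the barrier, counted from the separated molecules, by 6.4 kcal/mol.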